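Start from the drawing, with the groups on and next to the reacting atoms: `CC[C:1](C(=[OH+])/[CH:3]=[CH:6]/C)=[CH2:2]>>CC[C+:1]1C(O)=[CH:3][C@H:6](C)[CH2:2]1`. The step drawn here, read from left to right, is a Nazarov cyclisation.

The reactant, `[CH2:2]=[C:1](CC)C(=[OH+])/[CH:3]=[CH:6]/C`, is a ketone protonated on oxygen, and the formal positive charge sits on that oxygen. The carbonyl carbon carries no atom label, so I'll just call it the carbonyl carbon. It has two alkenyl arms. On one side it is bonded to C1, which carries an ethyl group and is double-bonded to C2, a bare methylene end with two hydrogens and no other substituent. On the other side it is bonded to C3, a carbon with one hydrogen, double-bonded to C6, which has one hydrogen and a methyl group. The chain to keep in mind runs C2, C1, carbonyl carbon, C3, C6: five carbons, with the carbonyl carbon in the middle and an alkene carbon at each end.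

Now the changes. The one bond that forms is C2-C6, joining those two ends. C2-C1 drops to a single bond. C3-C6 drops to a single bond.

The product, `CC[C+:1]1[CH2:2][C@@H:6](C)[CH:3]=C1O`, is a five-membered carbocycle. Going round the ring: C1, the former carbonyl carbon, C3, C6, C2, and back to C1. In it C2 is a ring methylene and C6 is a stereocentre bearing a hydrogen and the methyl group. C3 is double-bonded to the carbon that now bears a hydroxyl group, and C1 carries the ethyl group and the formal positive charge. Both species carry one overall positive charge as drawn.

Both barriers count from the reactant at its lowest located minimum, at B3LYP-D3(BJ)/def2-SVP in the gas phase, with geometries and harmonic frequencies of that level; in this class one molecule passes through the saddle point. Added here is the change in zero-point energy, the energy that a molecule's vibrations keep even at absolute zero. A correction of -0.9 kcal/mol leads from 16.6 kcal/mol in electronic energy to 15.7 kcal/mol with zero-point energy. 133 reactions counted for the class: a median correction of -0.8 kcal/mol, four in five between -1.0 kcal/mol and -0.5 kcal/mol. What to try on a further reaction of the class: take off 0.8 kcal/mol, allow a margin of 0.3 kcal/mol; at least four cases in five stayed inside that. What the median correction gives here, 15.8 kcal/mol, misses the computed 15.7 kcal/mol by 0.1 kcal/mol: inside the margin.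

How often such an estimate holds was counted on some computed cases of the class; for further cases it may hold less often.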